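The groups at the reacting atoms can be read off the reaction as drawn, `C=C/[CH:8]=[N+:4](/C)[O-:7].COC[C:3]#[N:2]>>C=C[C@@H:8]1[N:4](C)[O:7][C:3](COC)=[N:2]1`: a vinyl group and a hydrogen on C8, a methyl group on N4, and a methoxymethyl group on C3. The step drawn here, read from left to right, is a 1,3-dipolar cycloaddition of a nitrone to a nitrile.

The nitrone `C=C/[CH:8]=[N+:4](/C)[O-:7]` offers a chain of three reacting atoms: C8, N4 and O7. C8 is doubly bonded to N4, which bears the formal positive charge. O7, at the other end of the chain, is bonded to N4 alone and bears the formal negative charge. The nitrile `COC[C:3]#[N:2]` offers two reacting atoms, C3 and N2, joined by a triple bond. N2 is the terminal atom and carries no substituent, while the ether oxygen of the methoxymethyl group is separated from C3 by one methylene carbon.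

Two bonds form, and each joins an end of the nitrone chain to an atom of the nitrile. C8-N2 is a new bond between the vinyl-bearing carbon and the nitrile nitrogen. O7-C3 is a new bond between the nitrone oxygen and the nitrile carbon. C8-N4 drops to a single bond, and N2-C3 drops to a double bond. N4 and O7 are drawn singly bonded on both sides of the arrow. At the saddle point, the reacting atoms C8, N4, O7, C3 and N2 form a ring of five atoms.

The product `C=C[C@@H:8]1[N:4](C)[O:7][C:3](COC)=[N:2]1` contains a new five-membered ring with one oxygen, two nitrogens and two carbons. C8 is now a stereocentre, drawn in one configuration, and the formal charges on N4 and O7 are gone.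

In this class two molecules meet at the saddle point; level, geometries and harmonic frequencies: B3LYP-D3(BJ)/def2-SVP; ideal gases, 298.15 K, 1 atm each; barriers count from the separated molecules. A Gibbs free energy of activation adds to the electronic barrier the changes in zero-point energy, thermal enthalpy and, times minus the temperature, entropy. The barrier goes from 11.3 kcal/mol in electronic energy to 25.3 kcal/mol in free energy: by +14.0 kcal/mol. By itself the entropy term is +13.4 kcal/mol: two molecules that moved freely are one unit at the saddle point, and that motion is now vibration. 49 reactions counted for the class: a median correction of +14.1 kcal/mol, four in five between +13.5 kcal/mol and +14.8 kcal/mol; here it lies inside that range. A margin of 0.7 kcal/mol around the electronic barrier plus 14.1 kcal/mol took in at least four in five of these reactions: keep it for a further reaction. Here: 11.3 kcal/mol plus 14.1 kcal/mol makes 25.4 kcal/mol, against 25.3 kcal/mol computed: 0.1 kcal/mol apart, inside the margin.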